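`CC(=O)[N-:8]/[N+:5](C)=[N:9]/C.CO[C:1]#[CH:6]`

Two bonds have to be made: N9-C6 and N8-C1. No bond breaks as drawn, but N9-N5 drops to a single bond, and C6-C1 goes from a triple bond to a double bond. The partners are `C/[N:9]=[N+:5](\C)[N-:8]C(C)=O` and `[CH:6]#[C:1]OC`. In the first, N8 carries the acetyl group and the negative charge, N5 carries a methyl group and the positive charge, and N9 carries the other methyl group. In the second, C1 carries the methoxy group and C6 is the end carbon with its hydrogen. The drawn product is `CO[C:1]1=[CH:6][N:9](C)[N:5](C)[N:8]1C(C)=O`, a five-membered ring of three nitrogens in a row and two carbons, with no formal charges left. The methoxy carbon ends up on the acylated nitrogen, and the end carbon on the methylated nitrogen N9.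

At the saddle point, the reacting atoms form a ring of five atoms. This saddle point and the minima on both sides were optimised at B3LYP-D3(BJ)/def2-SVP, and every other level here is a single point on those geometries. As a chemist planning a reaction, I have two plain questions. How high is the barrier? And how far does that number differ from one level to the next?

From here on, energies are given in electronic energy at B3LYP-D3(BJ)/def2-SVP in the gas phase, unless something else is named, and a barrier is counted from the separated molecules. The calculation gives this step a barrier in electronic energy above the separated molecules at B3LYP-D3(BJ)/def2-SVP in the gas phase that comes to 6.5 kcal/mol. The same saddle point carries a barrier in electronic energy above the separated molecules at M06-2X/6-311+G(d,p)//B3LYP-D3(BJ)/def2-SVP in the gas phase that comes to 11.6 kcal/mol. The remaining level assigns it a barrier in electronic energy above the separated molecules at PBE0-D3(BJ)/def2-TZVP//B3LYP-D3(BJ)/def2-SVP in the gas phase that comes to 10.4 kcal/mol.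

Now the two ends of the step, the ring against the starting pair. The calculation has a -70.7 kcal/mol reaction energy in electronic energy between the separate, relaxed molecules of the two sides at B3LYP-D3(BJ)/def2-SVP in the gas phase. Next comes a -69.2 kcal/mol reaction energy in electronic energy between the separate, relaxed molecules of the two sides at M06-2X/6-311+G(d,p)//B3LYP-D3(BJ)/def2-SVP in the gas phase. The third entry for this ring is a -70.6 kcal/mol reaction energy in electronic energy between the separate, relaxed molecules of the two sides at PBE0-D3(BJ)/def2-TZVP//B3LYP-D3(BJ)/def2-SVP in the gas phase.

Back to the barrier, and to the second question. In electronic energy in the gas phase, the change from B3LYP-D3(BJ)/def2-SVP to M06-2X/6-311+G(d,p)//B3LYP-D3(BJ)/def2-SVP raises the barrier, counted from the separated molecules, by 5.1 kcal/mol. Then, for the remaining level, in electronic energy in the gas phase, the change from B3LYP-D3(BJ)/def2-SVP to PBE0-D3(BJ)/def2-TZVP//B3LYP-D3(BJ)/def2-SVP raises the barrier, counted from the separated molecules, by 3.9 kcal/mol.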